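`[CH:3]#[N+:2][S-:9].c1cc([C:7]2=[CH:5]CCC2)ccn1`

When `[CH:3]#[N+:2][S-:9]` adds across the double bond of a five-membered carbon ring, how high is the barrier for each group on C7, and which other quantity changes along with it?

The position that varies is C7, the alkene carbon that bears a substituent, and five groups are tried there: 4-pyridyl, 2-pyridyl, isopropyl, 3-pyridyl and oxazol-2-yl. The small molecule is the same in all five members. In it C3 carries one hydrogen and is joined by a triple bond to N2, N2 bears the formal plus charge, and S9 on N2 bears the formal minus charge. The 4-pyridyl member stands for the whole reaction: `[CH:3]#[N+:2][S-:9].c1cc([C:7]2=[CH:5]CCC2)ccn1>>c1cc([C@:7]23CCC[C@H:5]2[CH:3]=[N:2][S:9]3)ccn1`.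

In every member two bonds form, C3-C5 and S9-C7. C5-C7 drops to a single bond, and C3-N2 goes from a triple to a double bond as drawn. Each product, such as `C1=NS[C@]2(c3ccccn3)CCC[C@H]12`, holds a new five-membered ring with a carbon-nitrogen double bond and a nitrogen-sulfur bond, fused to the old carbon ring.

The varied group sits directly on C7, the atom that takes up S9, while C5 carries one hydrogen and no group. Three members bear a pyridyl ring bound through carbon, and they differ in the place of the ring nitrogen. In `[CH:5]1=[C:7](c2ccccn2)CCC1` that nitrogen stands directly beside the carbon attached to C7. In `[CH:5]1=[C:7](c2cccnc2)CCC1` one ring carbon lies between the two, and in `[CH:5]1=[C:7](c2ccncc2)CCC1` the nitrogen stands opposite the attached carbon. The oxazol-2-yl group of `[CH:5]1=[C:7](c2ncco2)CCC1` is a five-membered ring whose attached carbon stands between the ring nitrogen and the ring oxygen. The isopropyl group of `CC(C)[C:7]1=[CH:5]CCC1` has no ring: a carbon with one hydrogen and two methyl groups is bound to C7.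

How high is the climb for each group? The level is ωB97M-V/def2-TZVP//B3LYP-D3(BJ)/def2-SVP in the gas phase and the energies are given in electronic energy, unless something else is named; a barrier is counted from the separated molecules. Among the pyridyl groups, the barrier in electronic energy above the separated molecules at ωB97M-V/def2-TZVP//B3LYP-D3(BJ)/def2-SVP in the gas phase for the 2-pyridyl member, 7.1 kcal/mol, is lower than that for the 4-pyridyl member, 8.3 kcal/mol. The remaining pyridyl group pairs with the other ring group: the barrier in electronic energy above the separated molecules at ωB97M-V/def2-TZVP//B3LYP-D3(BJ)/def2-SVP in the gas phase for the 3-pyridyl member, 8.5 kcal/mol, and that for the oxazol-2-yl member, 8.4 kcal/mol, are about the same. The open-chain group has a barrier for the isopropyl member of 9.5 kcal/mol in electronic energy above the separated molecules at ωB97M-V/def2-TZVP//B3LYP-D3(BJ)/def2-SVP in the gas phase. Across the five members the calculation finds a range of 2.4 kcal/mol between the lowest and the highest value of the barrier in electronic energy above the separated molecules at ωB97M-V/def2-TZVP//B3LYP-D3(BJ)/def2-SVP in the gas phase in the series.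

Now the reaction energies. The ring closure carries a reaction energy of -53.9 kcal/mol in electronic energy between the separate, relaxed molecules of the two sides at ωB97M-V/def2-TZVP//B3LYP-D3(BJ)/def2-SVP in the gas phase for the isopropyl member. Next stands a reaction energy of -52.3 kcal/mol in electronic energy between the separate, relaxed molecules of the two sides at ωB97M-V/def2-TZVP//B3LYP-D3(BJ)/def2-SVP in the gas phase for the 2-pyridyl member. Then comes a reaction energy of -51.4 kcal/mol in electronic energy between the separate, relaxed molecules of the two sides at ωB97M-V/def2-TZVP//B3LYP-D3(BJ)/def2-SVP in the gas phase for the oxazol-2-yl member. The two pyridyl groups that remain give a reaction energy of -51.1 kcal/mol in electronic energy between the separate, relaxed molecules of the two sides at ωB97M-V/def2-TZVP//B3LYP-D3(BJ)/def2-SVP in the gas phase for the 3-pyridyl member and a reaction energy of -51.1 kcal/mol in electronic energy between the separate, relaxed molecules of the two sides at ωB97M-V/def2-TZVP//B3LYP-D3(BJ)/def2-SVP in the gas phase for the 4-pyridyl member. Does the reaction energy go along with the barrier here?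

Among the five members, in three of the five pairs that differ in both, the lower barrier in electronic energy above the separated molecules at ωB97M-V/def2-TZVP//B3LYP-D3(BJ)/def2-SVP in the gas phase goes with the higher reaction energy between the separate, relaxed molecules of the two sides, in the other two with the lower: the two do not go one way together; in one further pair the barrier differs though the reaction energy does not.

The next questions belong to the transition state. The charges are IAO charges and the bond orders are of Wiberg's kind, in the IAO basis, at B3LYP-D3(BJ)/def2-SVP. How far have the forming bonds come? The transition state is early in all five members. Member by member, on average the two forming bonds stand at 24% of their change in bond order at the transition state of the isopropyl member, and on average the two forming bonds stand at 23% of their change in bond order at the transition state of the 2-pyridyl member. For the remaining groups, on average the two forming bonds stand at 23% of their change in bond order at the transition state of the oxazol-2-yl member, and on average the two forming bonds stand at 24% of their change in bond order at the transition state of the 3-pyridyl member. On average the two forming bonds stand at 24% of their change in bond order at the transition state of the 4-pyridyl member.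

How evenly do the two forming bonds change? The optimised structures carry a synchronicity of 0.80 at the transition state of the isopropyl member, a synchronicity of 0.76 at the transition state of the 4-pyridyl member and a synchronicity of 0.74 at the transition state of the 3-pyridyl member. The other two members have a synchronicity of 0.73 at the transition state of the 2-pyridyl member and a synchronicity of 0.72 at the transition state of the oxazol-2-yl member.

What charge stands on S9 at this point of the path? In rising order of the charge on S9 at the transition state: the isopropyl member, -0.06 e; the 2-pyridyl member, -0.02 e, and the 3-pyridyl member, -0.02 e, and the oxazol-2-yl member, -0.01 e, and the 4-pyridyl member, 0.00 e, about the same. And what charge stands on C7, the atom that bears the group? The structures show C7 with a charge of 0.00 e at the transition state of the oxazol-2-yl member, C7 with a charge of 0.01 e at the transition state of the 2-pyridyl member and C7 with a charge of 0.02 e at the transition state of the 4-pyridyl member. The remaining two members show C7 with a charge of 0.03 e at the transition state of the 3-pyridyl member and C7 with a charge of 0.04 e at the transition state of the isopropyl member.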